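Going by `CO[C:1]([CH2:7][C@H:2](C)[CH:9]=[CH2:5])=[CH2:4]>>CO[C:1](=[CH2:7])[CH2:4][CH2:5]/[CH:9]=[CH:2]/C`, the job is this: C5-C4 has to form and C2-C7 has to break. Reading along the carbon chain of the reactant, C1 carries the methoxy group, is double-bonded to C4 and singly bonded to C7. C7 is joined to C2, which carries the methyl group, and C2 is joined to C9, which is double-bonded to C5. With C5-C4 closed and C2-C7 lost, C1-C4 drops to a single bond, C7-C1 rises to a double bond, C5-C9 drops to a single bond and C9-C2 rises to a double bond. The product is `[CH2:7]=[C:1]([CH2:4][CH2:5]/[CH:9]=[CH:2]/C)OC`, with the methoxy group still on C1 and the methyl group still on C2.

As drawn, from left to right, this step is a Cope rearrangement.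

Note on the structures: the saddle point and the minima on both sides were optimised at B3LYP-D3(BJ)/def2-SVP, and the other two levels are single points on those structures. At the saddle point the reacting atoms form a ring of six atoms, in a boat shape.

Open questions for these notes: how high is the barrier at the geometry's own level? What do the two single-point levels give for the same step? And how far does each of them lie from the geometry's own level, and in which direction?

Convention from here on: the level is B3LYP-D3(BJ)/def2-SVP in the gas phase, the energies are given in electronic energy and a barrier is counted from the reactant at its lowest located minimum, unless something else is named. For the passage from the reactant to the saddle point, the calculation finds a barrier that comes to 39.6 kcal/mol above the reactant at its lowest located minimum, in electronic energy at B3LYP-D3(BJ)/def2-SVP in the gas phase. A single point on the same structures gives a barrier that comes to 44.7 kcal/mol above the reactant at its lowest located minimum, in electronic energy at M06-2X/6-31G(d)//B3LYP-D3(BJ)/def2-SVP in the gas phase. The remaining single point gives a barrier that comes to 46.6 kcal/mol above the reactant at its lowest located minimum, in electronic energy at ωB97X-D/def2-TZVP//B3LYP-D3(BJ)/def2-SVP in the gas phase.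

Now the two ends of the path, in the same order of levels. The minima carry a reaction energy of -2.3 kcal/mol between the reactant and the product, each at its lowest located minimum, in electronic energy at B3LYP-D3(BJ)/def2-SVP in the gas phase. Next comes a reaction energy of -1.6 kcal/mol between the reactant and the product, each at its lowest located minimum, in electronic energy at M06-2X/6-31G(d)//B3LYP-D3(BJ)/def2-SVP in the gas phase. Then comes a reaction energy of -1.7 kcal/mol between the reactant and the product, each at its lowest located minimum, in electronic energy at ωB97X-D/def2-TZVP//B3LYP-D3(BJ)/def2-SVP in the gas phase.

Back to the saddle point, for the shifts against the geometry's own level, in that same order. For the earlier single point, with B3LYP-D3(BJ)/def2-SVP as the reference, M06-2X/6-31G(d)//B3LYP-D3(BJ)/def2-SVP gives a barrier, counted from the reactant at its lowest located minimum, that is 5.1 kcal/mol higher, in electronic energy in the gas phase. And for the remaining one, with B3LYP-D3(BJ)/def2-SVP as the reference, ωB97X-D/def2-TZVP//B3LYP-D3(BJ)/def2-SVP gives a barrier, counted from the reactant at its lowest located minimum, that is 7.0 kcal/mol higher, in electronic energy in the gas phase.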